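In `Cc1cc(C2CC2)c[n:1]c1.[CH2:4]1[O:8][O:3]1>>Cc1cc(C2CC2)c[n+:1]([O-:8])c1.[CH2:4]=[O:3]`, one bond has to be made, N1-O8, and two have to be broken, O8-O3 and O8-C4. As drawn, from left to right, this step is an oxidation of a pyridine at nitrogen to its N-oxide by a dioxirane. The pyridine ring has six members, five carbons and N1. N1 carries no substituent and no formal charge, and it stands between two ring carbons that each bear a hydrogen. Each of these two carbons is bonded on its other side to a substituted ring carbon, one bearing a methyl group and the other a cyclopropyl group, and one further ring carbon with a hydrogen joins the two substituted positions. The dioxirane is a three-membered ring of C4, O8 and O3. C4 is a methylene carbon with two hydrogens, and each oxygen is bonded to the other oxygen and to C4, with no formal charge on either. New in the product is the N1-O8 bond: N1 now bears O8 and a formal positive charge, and O8, bonded to N1 alone, bears a formal negative charge. C4 and O3 make up the second product, formaldehyde, in which O3-C4 rises to a double bond. The two barriers told here count from the separated molecules; in this class two molecules meet at the saddle point; all at B3LYP-D3(BJ)/def2-SVP, geometries and harmonic frequencies too, as ideal gases at 298.15 K and 1 atm each. Three terms lead from the electronic barrier to the free energy of activation: zero-point energy, thermal enthalpy, and minus the temperature times the entropy, each as a change. This step's correction, +10.3 kcal/mol, is the barrier in free energy, 18.6 kcal/mol, less the electronic barrier, 8.3 kcal/mol. By itself the entropy term is +10.2 kcal/mol: two molecules that moved freely are one unit at the saddle point, and that motion is now vibration. In the 33 steps counted for this class the median correction is +11.9 kcal/mol, four in five from +9.9 kcal/mol to +12.5 kcal/mol; this step's correction lies inside that range. Once 11.9 kcal/mol was added, the electronic barrier came within the margin, 2.0 kcal/mol, of the barrier in free energy in at least four of five counted steps; estimate a further step likewise. On this step the rule predicts 20.2 kcal/mol, the calculation finds 18.6 kcal/mol, 1.6 kcal/mol away, inside the margin.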